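Two groups sit next to the reacting atoms in `C[C:9]#[N+:2][CH2-:1].COC[C:3]#[CH:4]>>COC[C:3]1=[CH:4][C:9](C)=[N:2][CH2:1]1`: a methyl group on C9 and a methoxymethyl group on C3. The step drawn here, read from left to right, is a 1,3-dipolar cycloaddition of a nitrile ylide to an alkyne. In the ylide `[CH2-:1][N+:2]#[C:9]C`, C9 carries a triple bond to N2, which bears the formal positive charge, and C1 is a methylene end with the formal negative charge. The alkyne `[CH:4]#[C:3]COC` is terminal: C4 bears one hydrogen, while the ether oxygen of the group on C3 stands one carbon away from C3. Two bonds form, C9-C4 and C1-C3, and they close a five-membered ring of C1, N2, C9, C4 and C3. In the product C3-C4 is a double bond, as is the carbon-nitrogen bond at C9, and the ring is neutral, with C1 as its methylene member. Electronic energies in the gas phase, barriers from the separated molecules; both levels on geometries from B3LYP-D3(BJ)/def2-SVP. This step's barrier is 3.9 kcal/mol at B3LYP-D3(BJ)/def2-SVP and 5.4 kcal/mol at B3LYP-D3(BJ)/def2-TZVP: it moves by +1.5 kcal/mol. In its class the 415 steps computed alike have a median move of +1.6 kcal/mol; eight of ten are found in the span from +1.3 kcal/mol to +2.2 kcal/mol: this step lies inside that span. Take what B3LYP-D3(BJ)/def2-SVP gives for the barrier of a next step computed alike, add the class's median, and the result estimates the B3LYP-D3(BJ)/def2-TZVP barrier within an allowance of 0.6 kcal/mol: it held in eight of ten or more of these steps. With no median added, this step's two barriers, 3.9 kcal/mol and 5.4 kcal/mol, are 1.5 kcal/mol apart; the sum with the median, 5.5 kcal/mol, is 0.1 kcal/mol off, within the allowance. This step is itself among the 415 steps counted.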